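Bonds at stake in `C[S@@:1](=[O:6])[C:9](C)(c1ccc([N+](=O)[O-])cc1)[CH3:7]>>C[S:1][OH:6].C[C:9](c1ccc([N+](=O)[O-])cc1)=[CH2:7]`: H7-O6 has to form, while H7-C7 and C9-S1 have to break. As drawn, from left to right, this step is a sulfoxide syn elimination. The reactant `C[S@@:1](=[O:6])[C:9](C)([CH3:7])c1ccc([N+](=O)[O-])cc1` has three things on sulfur as drawn: S1 carries a methyl group, O6 on a double bond, and C9, and the drawing fixes S1 as a stereocentre. C9 carries no hydrogen: its four neighbours are S1, C7, another methyl carbon and one carbon of a benzene ring. That ring is six-membered and has a nitro group at the position para to C9. C7 starts as a methyl carbon with three hydrogens, and H7 is one of them. Read along the drawn bonds, O6 reaches H7 through S1, C9 and C7. One molecule gives two. New in the sulfenic acid `C[S:1][OH:6]`: H7-O6, with O6 now a hydroxyl oxygen, its link to sulfur drawn single, and S1 bearing the methyl group and O6 alone. New in the alkene `[CH2:7]=[C:9](C)c1ccc([N+](=O)[O-])cc1`: C7-C9 rises to a double bond; C7 is now a methylene end, and C9 bears the methyl group and the ring. Geometries from B3LYP-D3(BJ)/def2-SVP; on them electronic energies in the gas phase, barriers from the reactant at its lowest located minimum. +6.2 kcal/mol: by so much this step's barrier moves from B3LYP-D3(BJ)/def2-SVP, 18.9 kcal/mol, to B3LYP-D3(BJ)/def2-TZVP, 25.1 kcal/mol. In its class 121 steps are computed alike, median move +6.1 kcal/mol; eight of ten moves range from +5.0 kcal/mol to +7.2 kcal/mol: this step lies inside that span. For a next step computed alike expect the barrier at B3LYP-D3(BJ)/def2-TZVP within 1.1 kcal/mol of its barrier at B3LYP-D3(BJ)/def2-SVP plus the class's median: in the class itself that held for eight of ten or more of the steps. With no median added, this step's two barriers, 18.9 kcal/mol and 25.1 kcal/mol, are 6.2 kcal/mol apart; with the median added the sum reads 25.0 kcal/mol and misses by 0.1 kcal/mol: within the allowance. This step is one of the 121 steps counted. With the geometries unchanged, a better level, ωB97M-V/def2-TZVP, gives this step a barrier of 34.0 kcal/mol.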